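On the reactant side stand a furan that carries a methoxy group and an aldehyde whose carbonyl carbon is bonded to a cyclopropyl ring: `CO[c:6]1[cH:2][cH:8]o[cH:3]1.C1CC1[CH:4]=[O:1]>>CO[C:6]1=[CH:2][C@H:8]2O[C@@H:3]1[C@@H:4](C1CC1)[O:1]2`. Two bonds form, C3-C4 and C8-O1, and they tie the carbonyl group across the furan ring into an oxygen-bridged bicycle. In the computed path, at the reactant end of the path the two partners lie side by side in one complex.

In e, and in the order reactant end of the path, transition state, product end, the labelled atoms bear these IAO charges, at B3LYP-D3(BJ)/def2-SVP: C3 -0.06, 0.01, 0.06; C6 0.14, 0.21, 0.19; C2 -0.26, -0.27, -0.29; C8 0.05, 0.18, 0.27; C4 0.27, 0.14, 0.08; O1 -0.39, -0.51, -0.42. C4 is the carbonyl carbon of the aldehyde, next to the cyclopropyl ring, and O1 is its oxygen; among the labelled atoms C4 and O1 have become more negative on the way to the transition state, by 0.13 e and 0.12 e, more than any other. C8 is the ring carbon of the furan that lies between the ring oxygen and C2, on the side away from the methoxy group, and the largest shift toward positive charge among the labelled atoms on the way to the transition state is C8's: 0.13 e. Most of the shift in charge on the labelled atoms is done by the transition state.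

Again reactant end, transition state, product end of the path: the Wiberg orders (IAO basis, at B3LYP-D3(BJ)/def2-SVP) of the bonds that change: C3-C4 0.01, 0.60, 0.93; C8-O1 0.01, 0.35, 0.91; C6-C2 1.23, 1.48, 1.74; C3-C6 1.53, 1.14, 0.97; C2-C8 1.60, 1.28, 0.99; C4-O1 1.88, 1.33, 0.95. The reacting atoms form a ring of six atoms at the transition state, which is endo. C3-C4 joins the carbonyl carbon to the furan carbon that lies between the ring oxygen and the methoxy-bearing C6, while C8-O1 joins the carbonyl oxygen to the other carbon beside the ring oxygen; at the transition state C3-C4, which forms, has gone through 64% of its change in bond order, the most among the bonds that form or break, and C8-O1, which forms, through 38%, the least. Added up over the changing bonds that end at one atom, the Wiberg orders at the reactant end of the path, at the transition state and at the product end come to: C4 (C3-C4 and C4-O1): 1.89, 1.93, 1.88, the same within 0.10 at all three; O1 (C8-O1 and C4-O1): 1.89, 1.68, 1.86, lowest at the transition state; C8 (C8-O1 and C2-C8): 1.61, 1.63, 1.90, at the transition state neither lowest nor highest by as much as 0.10. For the addition of the carbonyl group C4-O1 to the furan, the calculation gives a barrier in electronic energy above the separated molecules at ωB97M-V/def2-TZVP//B3LYP-D3(BJ)/def2-SVP in the gas phase that comes to 22.5 kcal/mol.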